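A: The step as drawn: `C[N+:8](C)([CH2:1][CH3:3])[CH-:5]c1ccco1>>[CH2:3]=[CH2:1].C[N:8](C)[CH2:5]c1ccco1`. The forecaster thought the carbanion on C5 would be the base.

B: As drawn, from left to right, this step is an alpha',beta elimination of a free ammonium ylide over five centres, the ylide carbon taking the beta hydrogen, giving an alkene and a tertiary amine. Which atom carries what in the reactant?

A: N8 bears the positive charge and four carbons: two methyl groups, C1 of the ethyl group, and C5. C5 bears the negative charge and the furan ring. H3 sits on C3, the methyl end of the ethyl group.

B: And the bonds that must change?

A: H3-C5 forms, while H3-C3 and C1-N8 break. C3-C1 rises to a double bond in the ethylene that leaves, and N8 ends as a neutral amine.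

B: What did the forecaster make of the base?

A: The forecaster reasoned that the furan ring would spread the charge on C5. It reasoned that a base weakened this way would raise the barrier.

B: And the hydrogen it has to take?

A: The forecaster argued that H3 would be poorly acidic on an unactivated primary carbon. The forecaster inferred that the breaking of C1-N8 would have to drive the transfer.

B: Where did that leave the climb?

A: The forecaster expected the barrier to be raised from both sides.

B: And the shape of the saddle point?

A: The forecaster pictured a cycle through C5, N8, C1, C3 and H3. It expected H3 to stand roughly midway between C3 and C5. The forecaster judged the transition state to be central.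

B: Now the calculation. What marks the saddle point?

A: The optimised structure has a single imaginary frequency of 311i cm-1. Of the stretching of the three forming and breaking bonds in the imaginary mode, H3-C5 makes up 76%.

B: How far apart are H3 and C5 there?

A: The new bond finishes as H3-C5 at 1.10 Å at the product end of the path. The saddle point has H3-C5 at 1.71 Å at the transition state. The forecast of 1.42 Å for H3-C5 is 0.29 Å shorter than the calculated value.

B: And the bond that H3 is leaving?

A: The computed path starts with H3-C3 at 1.10 Å at the reactant end of the path and reaches H3-C3 at 1.21 Å at the transition state. The forecast of 1.33 Å for H3-C3 is 0.12 Å longer than the calculated value.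

B: What about the third bond?

A: It runs from C1-N8 at 1.53 Å at the reactant end of the path to C1-N8 at 2.21 Å at the transition state.

B: Lengths are one measure. What does the bonding say?

A: By bond order is meant the Wiberg bond order in the IAO basis, by charge the IAO charge, at B3LYP-D3(BJ)/def2-SVP. The saddle point carries a bond order of 0.23 for H3-C5 at the transition state, with a bond order of 0.69 for H3-C3 and a bond order of 0.33 for C1-N8. Beside these stands a bond order of 1.28 for C3-C1. H3-C5 has made 24% of its change in bond order, and H3-C3 has made 27% of its change in bond order. C1-N8 has made 64% of its change in bond order. On average the three forming and breaking bonds stand at 38% of their change in bond order. The blind forecast that the transition state would be central does not hold: the transition state is early.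

B: And the sequence along the path?

A: The path has a single stage. Along the path C1-N8 changes before H3-C3, and along the path H3-C3 and H3-C5 change together. The saddle point has a synchronicity of 0.67 at the transition state.

B: Which atoms show a shift in charge?

A: At C5 the path runs from C5 with a charge of -0.45 e at the reactant end of the path to C5 with a charge of -0.21 e at the transition state. At N8 it runs from N8 with a charge of 0.09 e at the reactant end of the path to N8 with a charge of -0.05 e at the transition state.

B: How high is the climb, then?

A: What follows is electronic energy at B3LYP-D3(BJ)/def2-TZVP on geometries from B3LYP-D3(BJ)/def2-SVP in the gas phase wherever nothing else is named, with each barrier counted from the reactant at its lowest located minimum. Between the two sides the calculation gives a -26.5 kcal/mol reaction energy in electronic energy between the separate, relaxed molecules of the two sides at B3LYP-D3(BJ)/def2-TZVP//B3LYP-D3(BJ)/def2-SVP in the gas phase. For the step itself it finds a barrier of 11.0 kcal/mol in electronic energy above the reactant at its lowest located minimum at B3LYP-D3(BJ)/def2-TZVP//B3LYP-D3(BJ)/def2-SVP in the gas phase. The blind forecast of 27.0 kcal/mol for the barrier in electronic energy above the reactant at its lowest located minimum at B3LYP-D3(BJ)/def2-TZVP//B3LYP-D3(BJ)/def2-SVP in the gas phase lies 16.0 kcal/mol over the calculated value. On the same geometries the more reliable ωB97M-V/def2-TZVP gives this step a barrier of 20.8 kcal/mol.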